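The step is drawn as `c1ccc(-c2ccc(C(NCCCC[N:4](C)[C@@H]3CCc4c(O)cccc4C3)=O)cc2)cc1.C[CH2:3][Br:1]>>C[N@@+:4](CCCCNC(=O)c1ccc(-c2ccccc2)cc1)([C@@H]1CCc2c(O)cccc2C1)[CH2:3]C.[Br-:1]`. On the nitrogen N4 sit three carbon groups: a methyl group, a chain of four methylene groups ending in an amide, and a ring carbon of a fused ring system whose benzene ring bears a hydroxyl group. N4 carries no hydrogen. On C3 sit a methyl group, two hydrogens and Br1. In the product N4 bears four carbon groups and a formal positive charge, and Br1 stands alone as bromide. N4-C3 forms and C3-Br1 breaks. The drawing shows a halide displacement at carbon by a tertiary amine.

How high is the saddle point between these two sides? Which kind of energy does a quoted barrier belong to, and what does it take as its zero? How many different numbers does one saddle point yield once these two choices are open?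

Both geometries and energies were obtained with the neural network potential OrbMol v2. Throughout this discussion, values are gas-phase electronic energy, measured from the isolated molecules, if nothing else is said. The calculation gives the step a barrier that comes to 22.8 kcal/mol in electronic energy above the separated molecules. The path was traced from one initial conformer.

Free energy is the other kind on hand for this saddle point. The treatment of low modes after Grimme places the entropy of each vibration between that of a harmonic oscillator and that of a free rotor, the softer vibrations lying closer to the rotor, while zero-point energy and enthalpy stay harmonic. The barrier counted from the separate molecules climbs by 15.1 kcal/mol once free energy (low modes after Grimme, 1 atm and 298 K) takes the place of electronic energy. That count yields a barrier that comes to 37.9 kcal/mol in free energy above the separated molecules.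

Now the zero. Separate molecules are one reference; the two partners lying together in one minimum on the reactant side are another. In electronic energy, the saddle point carries a barrier that comes to 26.6 kcal/mol in electronic energy above the complex of the two partners. From the complex of both partners the electronic barrier is 3.8 kcal/mol higher than from the separate molecules. The free-energy counterpart is a barrier that comes to 28.5 kcal/mol in free energy above the complex of both partners. The potential aims to copy ωB97M-V in def2-TZVPD.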